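`C[C:7]#[N+:3][S-:4].CC(=O)O[C:1]1=[CH:5]CCC1`

Both members start from one dipole, `C[C:7]#[N+:3][S-:4]`, with a methyl group on C7, then N3, then S4 at the far end. The alkene partner is a cyclopentene carrying one group on the alkene carbon C1, while its neighbour C5 keeps a hydrogen. In the acetoxy member that partner is `CC(=O)O[C:1]1=[CH:5]CCC1`, and the group joins C1 through an oxygen. In the oxazol-2-yl member it is `[CH:5]1=[C:1](c2ncco2)CCC1`, and the group joins C1 through the ring carbon between the ring oxygen and the ring nitrogen. Nothing else differs.

Two bonds form: C7-C5 and S4-C1. C5-C1 drops to a single bond, and C7-N3 goes from triple to double as drawn. Each product has a new five-membered ring holding sulfur and nitrogen, fused to the cyclopentane. The changed group sits directly on C1, an atom that gains a bond, one atom away from C5, the other alkene atom that gains one.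

The forecaster reasoned that the acetoxy group would leave the alkene short of the low empty orbital that the dipole should want. It mistakenly expected the ester oxygen on C1 to give no help with positive character building there under sulfur attack, though a lone pair on that oxygen can in fact help stabilise positive charge on C1. The forecaster expected the oxazol-2-yl ring to extend the conjugation of the alkene and lower its empty orbital. It thought the ring could spread charge developing at C1. The forecaster concluded that the oxazol-2-yl member would have the lower barrier. It guessed a definite gap between the two.

What follows is electronic energy at ωB97M-V/def2-TZVP on geometries from B3LYP-D3(BJ)/def2-SVP in the gas phase wherever nothing else is named, with each barrier counted from the separated molecules. On the direction: the blind forecast that the oxazol-2-yl member would have the lower barrier holds: the barrier in electronic energy above the separated molecules at ωB97M-V/def2-TZVP//B3LYP-D3(BJ)/def2-SVP in the gas phase for the acetoxy member, 11.8 kcal/mol, is higher than that for the oxazol-2-yl member, 8.6 kcal/mol. The blind forecast of 2.0 kcal/mol for the gap by which the oxazol-2-yl member would lie below the other, both barriers taken in electronic energy above the separated molecules at ωB97M-V/def2-TZVP//B3LYP-D3(BJ)/def2-SVP in the gas phase, came out 1.2 kcal/mol too small, which counts as a hit. Going from the acetoxy member to the oxazol-2-yl member, the barrier in electronic energy above the separated molecules at ωB97M-V/def2-TZVP//B3LYP-D3(BJ)/def2-SVP in the gas phase of the oxazol-2-yl member lies 3.2 kcal/mol below that of the acetoxy member.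

Now the two transition states, bond by bond. C1 carries the changed group. The bond to ask about there is S4-C1, then C7-C5 at the other end of the dipole, then how evenly the pair changes. Bond orders are Wiberg bond orders in the IAO basis, at B3LYP-D3(BJ)/def2-SVP. Side by side for these bonds, the two members are about the same in the mean share of their change in bond order that the two forming bonds have made, the share of its change in bond order that C7-C5 has made, the share of its change in bond order that S4-C1 has made and the synchronicity, all at the transition state. For the place of the saddle point on the path, the transition state is early in both members.

At the product end of the step, the reaction energy in electronic energy between the separate, relaxed molecules of the two sides at ωB97M-V/def2-TZVP//B3LYP-D3(BJ)/def2-SVP in the gas phase for the acetoxy member, -54.5 kcal/mol, is lower than that for the oxazol-2-yl member, -48.5 kcal/mol. And for the method behind the geometries, the barrier in electronic energy above the separated molecules at B3LYP-D3(BJ)/def2-SVP in the gas phase for the acetoxy member, 6.8 kcal/mol, is higher than that for the oxazol-2-yl member, 2.8 kcal/mol.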